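`CC(C)(C)[C:2]#[N+:3][N-:5]C.C[CH:4]=[CH2:8]>>CC(C)(C)[C:2]1=[N:3][N:5](C)[CH2:8][C@H:4]1C`

`CC(C)(C)[C:2]#[N+:3][N-:5]C.O=[N+]([O-])[CH:4]=[CH2:8]>>CC(C)(C)[C:2]1=[N:3][N:5](C)[CH2:8][C@H:4]1[N+](=O)[O-]`

The pair shown is made of two reactions of a single class: each time, from left to right as drawn, a 1,3-dipolar cycloaddition of a nitrile imine to an alkene.

The single change between the two structures is the group on C4: a methyl group in the methyl member, a nitro group in the nitro member. On the left-hand side of each reaction stand two separate molecules, a nitrile imine and an alkene. The nitrile imine, identical in both members, carries a tert-butyl group on C2 and a methyl group on N5; C2 and N3 are joined by a triple bond, N3 bears a formal positive charge and N5 a formal negative charge. The alkene has its double bond between C4 and C8, and C8 is a methylene end. On the right-hand side of each reaction stands one molecule with a five-membered ring of C2, N3, N5, C8 and C4. Two bonds are new there, C2-C4 and N5-C8, and they link the two molecules of the left-hand side. No pair of bonded atoms is separated: C2-N3 is a double bond on the right-hand side, C4-C8 a single bond, and the formal charges on N3 and N5 are gone. The changed group is bonded directly to C4 on both sides, and so sits on an atom whose bonds change.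

Structures are not part of the comparison: reactants and products are the gas-phase ones in both media; a reaction energy is, for both members, the difference between the separate, relaxed molecules of the two sides, left-hand side subtracted from right-hand side; only the medium changes; the reaction energies stay electronic and at B3LYP-D3(BJ)/def2-SVP; two reaction energies within 1.0 kcal/mol of each other are too close to call; otherwise the more negative one is named as the lower.

The methyl member's reaction energy in the gas phase amounts to -63.8 kcal/mol, the nitro member's to -67.7 kcal/mol; the two differ by 3.9 kcal/mol, with the nitro member the lower.

In a conductor-like polarizable continuum model of acetonitrile the methyl member shows a reaction energy of -62.5 kcal/mol, the nitro member one of -65.4 kcal/mol: the nitro member is lower in reaction energy by 2.9 kcal/mol.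

Subtracting the methyl member's reaction energy from the nitro member's gives the energy of a formal exchange: the nitro member's reaction forwards, the methyl member's backwards.

As the medium changes, the methyl member's reaction energy shifts by +1.3 kcal/mol, the nitro member's by +2.3 kcal/mol; the difference was -3.9 kcal/mol and becomes -2.9 kcal/mol: a change of 1.0 kcal/mol.

For 178 counted pairs from 213 reactions of the class, one reaction energy shifts by 1.2 kcal/mol and a pair's difference by 0.7 kcal/mol (median sizes); in eight pairs out of ten the difference changes by 1.2 kcal/mol at most; for the 123 pairs that can be ranked in the gas phase, the ranking in the conductor-like model of acetonitrile is the same in 109, reversed in none and too close to call in 14; the pairs counted for the class include this pair.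

If a pair is a new one of this class, the difference in the conductor-like model of acetonitrile can be put equal to the one in the gas phase, a rule that is off by 1.2 kcal/mol or less eight times out of ten; the ranking is kept in 109 of 123 ranked pairs; single reaction energies are shifted more, but less than twice as much: 1.2 kcal/mol against 0.7 kcal/mol in the median; the counts compare one setting with the other and give no verdict on the continuum model.

The rule, applied to this pair, misses by 1.0 kcal/mol, within the 1.2 kcal/mol allowed; and the nitro member keeps the lower reaction energy from the gas phase to the conductor-like model of acetonitrile.

How often such an estimate holds was counted on some computed cases of the class; for further cases it may hold less often.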